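Notes to self on one swap. The bromo member as drawn: `O=C1CC[N+:3](=[CH2:8])[N-:9]1.C[C:5]#[C:4]Br>>C[C:5]1=[C:4](Br)[N:9]2C(=O)CC[N:3]2[CH2:8]1`. Its alkyne `C[C:5]#[C:4]Br` has a bromine on C4 and a methyl group on C5. The ethyl member uses `C[C:5]#[C:4]CC` instead, with the same methyl group on C5 and an ethyl group in the bromine's place on C4. The other molecule, `[CH2:8]=[N+:3]1CCC(=O)[N-:9]1`, is identical in both members: a five-membered ring with C8 as a methylene end on N3, and N9 bonded to N3 and to the carbonyl carbon. C8-C5 and N9-C4 form in the same step, closing a new five-membered ring in `C[C:5]1=[C:4](Br)[N:9]2C(=O)CC[N:3]2[CH2:8]1`. The varied group therefore sits directly on a reacting atom, C4, which bonds to N9.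

From the structures one would expect the two alkynes to behave differently. The forecaster reasoned that the alkyne with two alkyl groups would be unpolarized and would give little orbital help. It thought that bending this alkyne would also be costly. The forecaster argued that bromine should lower the empty orbital of the alkyne and make it a better acceptor for C8, probably mistaking C8 for the nucleophilic end, which in this azomethine imine is N9. It expected the bromoalkyne to distort more cheaply as well. The forecaster concluded that the bromo member should have the lower barrier and guessed a size for the gap.

Here the level is ωB97M-V/def2-TZVP//B3LYP-D3(BJ)/def2-SVP in the gas phase, energies are told in electronic energy and a barrier is measured from the separated molecules, save where something else is named. The blind forecast that the bromo member would have the lower barrier does not hold: the barrier in electronic energy above the separated molecules at ωB97M-V/def2-TZVP//B3LYP-D3(BJ)/def2-SVP in the gas phase for the ethyl member, 11.3 kcal/mol, is lower than that for the bromo member, 12.6 kcal/mol. On the size of the gap, the blind forecast of 4.0 kcal/mol for the gap by which the bromo member would lie below the other, both barriers taken in electronic energy above the separated molecules at ωB97M-V/def2-TZVP//B3LYP-D3(BJ)/def2-SVP in the gas phase, came out 5.3 kcal/mol too large. Member against member, the barrier in electronic energy above the separated molecules at ωB97M-V/def2-TZVP//B3LYP-D3(BJ)/def2-SVP in the gas phase of the bromo member lies 1.3 kcal/mol above that of the ethyl member. For comparison, the barrier in electronic energy above the separated molecules at B3LYP-D3(BJ)/def2-SVP in the gas phase for the bromo member, 8.1 kcal/mol, is higher than that for the ethyl member, 6.7 kcal/mol.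

Now the transition states. The bond to ask about now is N9-C4, at the atom that carries the changed group. Bond orders are Wiberg bond orders in the IAO basis, at B3LYP-D3(BJ)/def2-SVP. The optimised structures have lengths of 2.22 Å for C8-C5 and 2.37 Å for N9-C4 at the transition state of the bromo member and lengths of 2.15 Å for C8-C5 and 2.37 Å for N9-C4 at the transition state of the ethyl member. The two members are about the same in the N9-C4 distance, the share of its change in bond order that C8-C5 has made and the share of its change in bond order that N9-C4 has made, all at the transition state. As for position along the path, the transition state is early in both members. For the step as a whole, the reaction energy in electronic energy between the separate, relaxed molecules of the two sides at ωB97M-V/def2-TZVP//B3LYP-D3(BJ)/def2-SVP in the gas phase for the ethyl member, -58.9 kcal/mol, and that for the bromo member, -59.4 kcal/mol, are about the same.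

That leaves C8-C5, the new bond at the carbon with the methyl group. C8-C5 at the transition state of the bromo member, 2.22 Å, is longer than that bond at the transition state of the ethyl member, 2.15 Å. And the bond lengths at the transition state, against the barrier?

In this pair the lower barrier in electronic energy above the separated molecules at ωB97M-V/def2-TZVP//B3LYP-D3(BJ)/def2-SVP in the gas phase goes with the shorter C8-C5 distance at the transition state.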